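`[H]/[N:5]=[C:9](/C)[C:1](N)=[C:2](C)C`

Two bonds have to be made here: C9-C2 forms and C1-N5 forms. Nothing is broken outright. I write the step down so that I can see it: `[H]/[N:5]=[C:9](/C)[C:1](N)=[C:2](C)C>>C[C:2]1(C)[C:1]2(N)[NH:5][C:9]21C`.

I read the reactant, `[H]/[N:5]=[C:9](/C)[C:1](N)=[C:2](C)C`. N5 is doubly bonded to C9. C9 carries a methyl group and is joined to C1. C1 carries an amino group and is doubly bonded to C2. C2 carries two methyl groups. So the chain of reacting atoms runs N5, C9, C1, C2, with a double bond at each end.

Now the product, `C[C:2]1(C)[C:1]2(N)[NH:5][C:9]21C`. C9-C2 is a new bond, and it makes a three-membered carbon ring of C9, C1 and C2. C1-N5 is a new bond too, and it makes a three-membered ring of C1, N5 and C9. The two small rings share the link between C1 and C9. In the drawn structures C1-C2 drops to a single bond. C9-N5 drops to a single bond as well. I commit to that count: two bonds made, two double bonds turned single, no atom leaving.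

At the saddle point the reacting atoms form a ring of four atoms: N5, C9, C1, C2.

Now I need an energy, and I fix the convention once: energies are given in electronic energy at B3LYP-D3(BJ)/def2-SVP in the gas phase, unless something else is named, and a barrier is counted from the minimum at the reactant end of the path. The saddle point and the minima on both sides were optimised at that level; every other level is a single point on those geometries.

How high is the climb at the geometry's own level? The calculation gives a barrier of 75.1 kcal/mol in electronic energy above the minimum at the reactant end of the path at B3LYP-D3(BJ)/def2-SVP in the gas phase. Where does the product end lie? The calculation gives a reaction energy of 44.4 kcal/mol in electronic energy between the minima at the two ends of the path at B3LYP-D3(BJ)/def2-SVP in the gas phase.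

What does the number do when the level changes? I start with the same functional, dispersion term taken away. The calculation gives a barrier of 74.6 kcal/mol in electronic energy above the minimum at the reactant end of the path at B3LYP/def2-SVP//B3LYP-D3(BJ)/def2-SVP in the gas phase. As for that term, at B3LYP-D3(BJ)/def2-SVP, in electronic energy, the D3(BJ) dispersion term moves the barrier, counted from the minimum at the reactant end of the path, by 0.5 kcal/mol, which counts as about the same. For the two ends of the path I find a reaction energy of 43.5 kcal/mol in electronic energy between the minima at the two ends of the path at B3LYP/def2-SVP//B3LYP-D3(BJ)/def2-SVP in the gas phase.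

Next functional, next basis set. The calculation gives a barrier of 78.7 kcal/mol in electronic energy above the minimum at the reactant end of the path at M06-2X/def2-TZVP//B3LYP-D3(BJ)/def2-SVP in the gas phase. Against the geometry's own level, going from B3LYP-D3(BJ)/def2-SVP to M06-2X/def2-TZVP//B3LYP-D3(BJ)/def2-SVP, in electronic energy in the gas phase, raises the barrier, counted from the minimum at the reactant end of the path, by 3.6 kcal/mol. For the two ends it gives a reaction energy of 38.7 kcal/mol in electronic energy between the minima at the two ends of the path at M06-2X/def2-TZVP//B3LYP-D3(BJ)/def2-SVP in the gas phase.

One functional is left, in the same basis set as the one just used. The calculation gives a barrier of 78.0 kcal/mol in electronic energy above the minimum at the reactant end of the path at ωB97M-V/def2-TZVP//B3LYP-D3(BJ)/def2-SVP in the gas phase. For the two ends it gives a reaction energy of 41.2 kcal/mol in electronic energy between the minima at the two ends of the path at ωB97M-V/def2-TZVP//B3LYP-D3(BJ)/def2-SVP in the gas phase. Against the geometry's own level, going from B3LYP-D3(BJ)/def2-SVP to ωB97M-V/def2-TZVP//B3LYP-D3(BJ)/def2-SVP, in electronic energy in the gas phase, raises the barrier, counted from the minimum at the reactant end of the path, by 2.9 kcal/mol.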